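On the furan `CO[c:2]1[cH:7][cH:6]o[cH:1]1` a methoxy group sits on C2, right beside C1 and C7, and C1 and C6 are the two ring carbons bonded to the ring oxygen. The fluoro member uses the aldehyde `O=CCF`, and the 4-fluorophenyl member uses the aldehyde `O=CCc1ccc(F)cc1`. As drawn, the reaction of the fluoro member is `CO[c:2]1[cH:7][cH:6]o[cH:1]1.FC[CH:4]=[O:3]>>CO[C:2]1=[CH:7][C@@H:6]2O[C@H:1]1[O:3][C@H:4]2CF`. Two bonds form, C6-C4 and C1-O3. C4-O3 drops to a single bond, and C7-C2 rises to a double bond.

Both aldehydes have a methylene group on C4, the carbon that takes on the furan. The one change sits on that methylene, one atom away from C4: a fluorine in the fluoro member, a 4-fluorophenyl ring in the other.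

The forecaster reasoned that the methoxy furan would donate into the carbonyl group. It reasoned that the fluorine would pull density from C4 by induction and would make C4 a better partner for the furan. The forecaster judged that the aryl ring would pull much less and that its group would behave like an ordinary alkyl group at the carbonyl. The forecaster expected the fluoro member to have the lower barrier and guessed a size for the gap.

Unless the sentence names something else, read every energy as electronic energy at ωB97M-V/def2-TZVP on geometries from B3LYP-D3(BJ)/def2-SVP in the gas phase and every barrier as measured from the separated molecules. As for the order of the two members, the blind forecast that the fluoro member would have the lower barrier holds: the barrier in electronic energy above the separated molecules at ωB97M-V/def2-TZVP//B3LYP-D3(BJ)/def2-SVP in the gas phase for the fluoro member, 20.9 kcal/mol, is lower than that for the 4-fluorophenyl member, 24.4 kcal/mol. The blind forecast of 2.0 kcal/mol for the gap by which the fluoro member would lie below the other, both barriers taken in electronic energy above the separated molecules at ωB97M-V/def2-TZVP//B3LYP-D3(BJ)/def2-SVP in the gas phase, came out 1.5 kcal/mol too small, which counts as a hit. In the calculation, the barrier in electronic energy above the separated molecules at ωB97M-V/def2-TZVP//B3LYP-D3(BJ)/def2-SVP in the gas phase of the 4-fluorophenyl member lies 3.5 kcal/mol above that of the fluoro member.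

Now the two transition states. The reacting atoms form a ring of six atoms in each member, and the shape is exo. The charges are IAO charges and the bond orders are of Wiberg's kind, in the IAO basis, at B3LYP-D3(BJ)/def2-SVP. The changed group stands one atom from C4, and the bond to ask about is the one that C4 takes on, C6-C4. Opposite it stands C1-O3, the bond to the carbonyl oxygen. At the transition state of the fluoro member, C6-C4 is further along than C1-O3. Turning to the other aldehyde, C6-C4 is further along than C1-O3 at the transition state of the 4-fluorophenyl member. For the place along the path, the transition state is central in both members. Going through the atoms and bonds one by one, the two members are about the same in the mean share of their change in bond order that the two forming bonds have made, the charge on C6, the charge on C1, the charge on C4, the charge on O3 and the synchronicity, all at the transition state.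

What remains is where the step ends. Comparing the two products with their starting molecules, the reaction energy in electronic energy between the separate, relaxed molecules of the two sides at ωB97M-V/def2-TZVP//B3LYP-D3(BJ)/def2-SVP in the gas phase for the 4-fluorophenyl member, -5.6 kcal/mol, is higher than that for the fluoro member, -7.5 kcal/mol. Back at the barriers, the barrier in electronic energy above the separated molecules at B3LYP-D3(BJ)/def2-SVP in the gas phase for the 4-fluorophenyl member, 21.4 kcal/mol, is higher than that for the fluoro member, 18.1 kcal/mol.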